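`O=[C:8]([CH:5]=[N+:2]=[N-:9])[CH2:4]C1OCCO1>>[N:9]#[N:2].O=[C:8]=[CH:5][CH2:4]C1OCCO1`

`N#CC[CH2:4][C:8](=O)[CH:5]=[N+:2]=[N-:9]>>N#CC[CH2:4][CH:5]=[C:8]=O.[N:2]#[N:9]`

Read from left to right, both reactions drawn here are of one class: each is a Wolff rearrangement.

The 1,3-dioxolan-2-yl member and the cyanomethyl member differ in one group, the one on C4, and each member takes its name from that group. In the 1,3-dioxolan-2-yl member this group is a saturated five-membered ring of three carbon atoms and two oxygen atoms, attached through the carbon that stands between the two oxygens. In the cyanomethyl member it is a methylene carrying a cyano group. Each reactant is a diazo ketone: the carbonyl carbon C8 bears the methylene C4 on one side and, on the other, the diazo carbon C5, which carries one hydrogen and the diazo unit N2 and N9. The changed group stands directly on C4, an atom that both gains and loses a bond. In both members the C4-C5 bond forms, the C4-C8 bond breaks and the C5-N2 bond breaks, and C8-C5 rises to a double bond and N2-N9 to a triple bond. The products are dinitrogen, from N2 and N9, and a ketene in which C8 keeps its oxygen, C5 keeps its hydrogen and C4 is bonded to C5, with the changed group still on it.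

Gaps of 1.0 kcal/mol or less are left uncalled; either member's barrier starts from the reactant at its lowest located minimum; one set of geometries, from B3LYP-D3(BJ)/def2-SVP, serves both kinds of energy, and the harmonic frequencies come from there too; the level and the medium stay the same throughout: B3LYP-D3(BJ)/def2-SVP, in the gas phase; for the free energies every molecule counts as an ideal gas at 1 atm and 298.15 K.

The 1,3-dioxolan-2-yl member's barrier stands at 44.4 kcal/mol and the cyanomethyl member's at 44.8 kcal/mol in electronic energy; with 0.4 kcal/mol between the two, the barriers are too close to call.

For the 1,3-dioxolan-2-yl member the barrier in free energy is 38.2 kcal/mol, for the cyanomethyl member it is 40.1 kcal/mol: the 1,3-dioxolan-2-yl member has the lower barrier, by 1.9 kcal/mol.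

The barriers move by -6.2 kcal/mol for the 1,3-dioxolan-2-yl member and by -4.7 kcal/mol for the cyanomethyl member between electronic energy and free energy; taken as the cyanomethyl member's barrier less the 1,3-dioxolan-2-yl member's, the gap is +0.4 kcal/mol in electronic energy and +1.9 kcal/mol in free energy, a move of 1.5 kcal/mol.

For the 65 pairs counted in this class, which 69 reactions make up, 5.0 kcal/mol is the median size of a barrier's move and 1.0 kcal/mol that of a gap's; eight of ten gaps move by 1.9 kcal/mol or less; the order that is called in electronic energy, in 24 pairs, stands in free energy in 16, is turned round in 1 and is too close to call in 7; the class's count takes in this pair too.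

Turning to a further pair of the class, carry the gap over from electronic energy to free energy unchanged and allow 1.9 kcal/mol, which covers eight cases of ten; against a gap's 1.0 kcal/mol, a barrier's own median move is 5.0 kcal/mol: twice as much or more; what is counted is what the change of the kind of energy does to a pair's gap, not the error of the harmonic treatment.

With 1.5 kcal/mol, the move of this pair's gap lies within the allowance of 1.9 kcal/mol; the order of the two is too close to call in electronic energy and called in free energy, with the 1,3-dioxolan-2-yl member the lower.

How often such an estimate holds was counted on some computed cases of the class; for further cases it may hold less often.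

Outside that comparison, on the same geometries, the more reliable ωB97M-V/def2-TZVP gives electronic barriers of 32.4 kcal/mol for the 1,3-dioxolan-2-yl member and 34.6 kcal/mol for the cyanomethyl member. By those values the 1,3-dioxolan-2-yl member has the lower barrier.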